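I start with the drawn structures. The first molecule, `Br[c:2]1[cH:1][cH:4]o[cH:7]1`, is a five-membered ring with one oxygen. C4 and C7 flank that oxygen. C2 carries the bromine, and C1 sits between C2 and C4. The second molecule, `COC(=O)[CH:9]=[CH2:6]`, has a methyl ester group on C9 and a bare methylene end at C6.

What must change? C4-C6 forms. C7-C9 forms. The oxygen then bridges C4 and C7 in the bicyclic product `COC(=O)[C@H:9]1[C@@H:7]2O[C@@H:4]([CH:1]=[C:2]2Br)[CH2:6]1`. C1-C2 rises to a double bond, while C1-C4, C2-C7 and C6-C9 drop to single bonds, and the bromine stays on C2. The reacting atoms form a ring of six atoms at the transition state, endo, with the ester carbonyl s-cis to the C6-C9 double bond.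

Now an estimate made from the structures alone. The forecaster reasoned that the oxygen ring gives up its cyclic stabilisation and should therefore be a reluctant four-carbon partner. It thought the ester on C9 would help the barrier along compared with a plain alkene. The forecaster judged that the bromine on C2 would add to the barrier by pulling density out of the ring. For the reaction energy it expected a release from two pi bonds turning into two sigma bonds, and it expected that release to be trimmed by the sacrifice of the ring's stabilisation and by the bicyclic frame.

I need a convention before any energy: what follows is electronic energy at ωB97M-V/def2-TZVP on geometries from B3LYP-D3(BJ)/def2-SVP in the gas phase wherever nothing else is named, with each barrier counted from the separated molecules. For this saddle point I get a 16.7 kcal/mol barrier in electronic energy above the separated molecules at ωB97M-V/def2-TZVP//B3LYP-D3(BJ)/def2-SVP in the gas phase. On the height of the climb, the blind forecast of 19.5 kcal/mol for the barrier in electronic energy above the separated molecules at ωB97M-V/def2-TZVP//B3LYP-D3(BJ)/def2-SVP in the gas phase was 2.8 kcal/mol too high. The two sides are separated by a reaction energy of -17.5 kcal/mol in electronic energy between the separate, relaxed molecules of the two sides at ωB97M-V/def2-TZVP//B3LYP-D3(BJ)/def2-SVP in the gas phase. The blind forecast of -14.0 kcal/mol for the reaction energy in electronic energy between the separate, relaxed molecules of the two sides at ωB97M-V/def2-TZVP//B3LYP-D3(BJ)/def2-SVP in the gas phase was 3.5 kcal/mol too high.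

Next, the kind of energy. Zero-point energy is the vibrational energy that a molecule keeps even in its lowest state. With it included I have an 18.0 kcal/mol barrier in electronic energy with zero-point energy above the separated molecules at ωB97M-V/def2-TZVP//B3LYP-D3(BJ)/def2-SVP in the gas phase. The enthalpy version is a 17.3 kcal/mol barrier in enthalpy above the separated molecules at ωB97M-V/def2-TZVP//B3LYP-D3(BJ)/def2-SVP in the gas phase. The free energy comes next: going from electronic energy to free energy (harmonic, 1 atm) at B3LYP-D3(BJ)/def2-SVP in the gas phase raises the barrier, counted from the separated molecules, by 14.7 kcal/mol. That leaves a 31.4 kcal/mol barrier in free energy (harmonic, 1 atm) above the separated molecules at ωB97M-V/def2-TZVP//B3LYP-D3(BJ)/def2-SVP in the gas phase. Treating the low modes differently yields a 32.0 kcal/mol barrier in free energy (low modes after Grimme, 1 atm) above the separated molecules at ωB97M-V/def2-TZVP//B3LYP-D3(BJ)/def2-SVP in the gas phase. Changing the standard state as well yields a 30.1 kcal/mol barrier in free energy (low modes after Grimme, 1 M) above the separated molecules at ωB97M-V/def2-TZVP//B3LYP-D3(BJ)/def2-SVP in the gas phase.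

Then the level, on fixed geometries: keeping the structures of the saddle point and of the minima on both sides as B3LYP-D3(BJ)/def2-SVP gave them, the barrier in electronic energy above the separated molecules in the gas phase is 12.6 kcal/mol at B3LYP-D3(BJ)/def2-SVP, 16.4 kcal/mol at B3LYP-D3(BJ)/def2-TZVP, 15.5 kcal/mol at ωB97X-D/def2-SVP, 18.9 kcal/mol at ωB97X-D/def2-TZVP and 16.7 kcal/mol at ωB97M-V/def2-TZVP. Against the geometry's own level, set against B3LYP-D3(BJ)/def2-SVP, ωB97X-D/def2-TZVP//B3LYP-D3(BJ)/def2-SVP raises the barrier, counted from the separated molecules, by 6.3 kcal/mol, both in electronic energy in the gas phase.

The medium is my final check. For acetonitrile, going from the gas phase to the SMD (solvation model based on density) continuum model of acetonitrile at B3LYP-D3(BJ)/def2-SVP, in electronic energy, moves the barrier, counted from the separated molecules, by 0.6 kcal/mol, which counts as about the same. For toluene, going from the gas phase to the SMD (solvation model based on density) continuum model of toluene at B3LYP-D3(BJ)/def2-SVP, in electronic energy, moves the barrier, counted from the separated molecules, by 0.1 kcal/mol, which counts as about the same.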